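`C/[C:1](CC#N)=[S+:3]\[O-:4].c1coc([C:7]#[CH:6])n1>>C[C@:1]1(CC#N)[S:3][O:4][CH:6]=[C:7]1c1ncco1`

`C/[C:1](C1CC1)=[S+:3]\[O-:4].c1coc([C:7]#[CH:6])n1>>C[C@@:1]1(C2CC2)[S:3][O:4][CH:6]=[C:7]1c1ncco1`

The pair shown is made of two reactions of a single class: from left to right as drawn, a 1,3-dipolar cycloaddition of a sulfine (a thiocarbonyl oxide) to an alkyne each time.

The two drawings differ at one place: the cyanomethyl member carries a cyanomethyl group on C1, the cyclopropyl member a cyclopropyl group. On the left-hand side of each reaction stand two molecules. One is the sulfine, with a methyl group and the changed group on C1, a double bond C1-S3, and S3 joined to O4, with a positive charge on S3 and a negative charge on O4. The other is the alkyne, with a triple bond C7-C6, a hydrogen on C6 and an oxazole ring on C7. On the right-hand side stands one molecule, built around a five-membered ring of C1, S3, O4, C6 and C7. Two bonds are new in both reactions: C1-C7 forms and O4-C6 forms. No drawn bond is gone altogether, but C1-S3 drops to a single bond, C7-C6 is drawn as a double bond on the right-hand side, and the two formal charges are gone. The changed group sits on C1, an atom whose bonds change, on both sides of each reaction. In the cyanomethyl member the cyano group stands one carbon away from C1; in the cyclopropyl member a carbon of the three-membered ring is bonded straight to C1.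

Either member's reaction energy is a difference between the separate, relaxed molecules of the two sides: right-hand side less left-hand side; which member has the lower, that is the more negative, reaction energy is said only for differences above 1.0 kcal/mol; neither the kind of energy nor the medium changes: each number is an electronic reaction energy in the gas phase; structures are not part of the comparison: reactants and products are those optimised at B3LYP-D3(BJ)/def2-SVP for both levels.

At B3LYP-D3(BJ)/def2-SVP, -69.6 kcal/mol is computed as the reaction energy of the cyanomethyl member, -67.5 kcal/mol as that of the cyclopropyl member; the cyanomethyl member's reaction energy is the lower of the two, by 2.1 kcal/mol.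

Taken at B3LYP-D3(BJ)/def2-TZVP, the reaction energy is -50.7 kcal/mol in the cyanomethyl member's case and -47.9 kcal/mol in the cyclopropyl member's; the difference comes to 2.8 kcal/mol, and the lower value belongs to the cyanomethyl member.

The cyclopropyl member's reaction energy less the cyanomethyl member's equals the energy of an exchange on paper, in which the cyclopropyl member's reaction runs forwards and the cyanomethyl member's backwards.

Between B3LYP-D3(BJ)/def2-SVP and B3LYP-D3(BJ)/def2-TZVP the shifts in reaction energy are +18.9 kcal/mol for the cyanomethyl member, +19.6 kcal/mol for the cyclopropyl member: the difference goes from +2.1 kcal/mol to +2.8 kcal/mol, a change of 0.7 kcal/mol.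

The count for this class covers 566 pairs built from 461 reactions: a pair's difference changes by a median of 0.6 kcal/mol, against 18.9 kcal/mol for a reaction energy alone, both as sizes; in eight pairs out of ten the change is 1.3 kcal/mol or less; ranking is possible at B3LYP-D3(BJ)/def2-SVP for 435 pairs: at B3LYP-D3(BJ)/def2-TZVP the ranking comes out the same in 389, opposite in none, too close to call in 46; this pair was itself counted.

In the case of one more pair from this class, the difference at B3LYP-D3(BJ)/def2-SVP is kept as the estimate at B3LYP-D3(BJ)/def2-TZVP, with 1.3 kcal/mol either way covering eight cases out of ten; the lower member stays the lower in 389 of 435 pairs that can be ranked; the 0.6 kcal/mol of a difference compares with 18.9 kcal/mol for a reaction energy on its own: at least double; whether either level is right in itself, these counts do not say.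

The rule, applied to this pair, misses by 0.7 kcal/mol, within the 1.3 kcal/mol allowed; at B3LYP-D3(BJ)/def2-SVP as at B3LYP-D3(BJ)/def2-TZVP, the lower reaction energy belongs to the cyanomethyl member.

How often such an estimate holds was counted on some computed cases of the class; for further cases it may hold less often.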